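`C[C:9](=[C:5]=[O:6])[CH:4](N)[CH2:8]C`

Let us start at the board with what sits where, and we take the labels slowly. C4 carries an amino group, a hydrogen and an ethyl group, attached through its methylene carbon C8. Its neighbour C9 carries a methyl group, and C9 is doubly bonded to C5, which is doubly bonded to O6, so that end of the molecule is a ketene. The reaction as drawn is `C[C:9](=[C:5]=[O:6])[CH:4](N)[CH2:8]C>>[O+:6]#[C-:5].C/[C:9](=[CH:4]/N)[CH2:8]C`.

Reading across the arrow, we see C5 and O6 leave as carbon monoxide, and C8 now sits on C9 in the place of C5. So C8-C9 forms, C9-C5 breaks and C4-C8 breaks. That is one new bond and two lost ones. C4-C9 rises to a double bond, C5-O6 rises to a triple bond, and the nitrogen stays on C4. In the organic product C9 bears the methyl group and the ethyl group, and C4 bears the amino group and a hydrogen.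

What might someone make of this from the structures alone? The forecaster reasoned that a split into a free carbene and carbon monoxide would be very costly. It reasoned that the migrating C8 would supply the electron pair that C9 would need as it shed C5. The forecaster thought the amino group would cover the electron deficiency at C4 as C8 departed. The forecaster pictured a push-pull rearrangement, with the amine pushing, the departing carbonyl carbon pulling and the alkyl group walking across. The forecaster expected the driving electronic motion to start at the nitrogen end, so C4-C8 should change before C9-C5. The path should then have a first phase of alkyl migration and a second phase of carbon monoxide loss. The transition state should sit roughly midway, with C8 bridging C4 and C9. The forecaster judged that help from the amine would lower the barrier from the carbene-like limit, and it guessed a figure for what would remain.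

Now we walk along the path from the reactant end, keeping our eyes on the three labelled bonds and on the energy beside them. Unless something else is named, an energy here is an electronic energy at B3LYP-D3(BJ)/def2-SVP in the gas phase, and a barrier is counted from the minimum at the reactant end of the path. By bond order is meant the Wiberg bond order in the IAO basis, by charge the IAO charge.

We stop on the climb and ask where C8 stands between C4 and C9, and how C9 is bound to C5. 24% into the stretch of the path in which the bonds change, the electronic energy at B3LYP-D3(BJ)/def2-SVP in the gas phase stands at 76.2 kcal/mol above the minimum at the reactant end of the path; C8-C9 is 2.02 Å long (bond order 0.25), C9-C5 is 1.43 Å long (1.40), C4-C8 is 1.94 Å long (0.59).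

Where along this stretch does the transition state lie? The transition state comes at 35% of the stretch of the path in which the bonds change. The blind forecast that the transition state would be central holds: judged by how far the bond changes have come, the transition state is central.

How high is that saddle? The calculation gives an 81.0 kcal/mol barrier in electronic energy above the minimum at the reactant end of the path at B3LYP-D3(BJ)/def2-SVP in the gas phase. Recalculated on the same geometry, the climb comes out as an 82.2 kcal/mol barrier in electronic energy above the minimum at the reactant end of the path at ωB97M-V/def2-TZVP//B3LYP-D3(BJ)/def2-SVP in the gas phase. As for the height of the climb, the blind forecast of 42.0 kcal/mol for the barrier in electronic energy above the minimum at the reactant end of the path at B3LYP-D3(BJ)/def2-SVP in the gas phase was 39.0 kcal/mol too low.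

And the bonds, do they change together or one after the other? C4-C8 reaches half of its change at 30% of the stretch of the path in which the bonds change; C8-C9 reaches half of its change at 36% of that stretch; C9-C5 reaches half of its change at 50% of that stretch. The blind forecast that C4-C8 would change before C9-C5 along the path has the numbers leaning in its favour: they put C4-C8 ahead, though not by enough on every measure for a firm call. The forecast that the path would run in two stages does not hold: the path runs in one stage.

Past the saddle, our eyes go to C9 and C5, and to what still links C4 and C8. 49% into the stretch of the path in which the bonds change, the electronic energy at B3LYP-D3(BJ)/def2-SVP in the gas phase stands at 73.6 kcal/mol above the minimum at the reactant end of the path; C8-C9 is 1.73 Å long (bond order 0.75), C9-C5 is 1.62 Å long (0.87), C4-C8 is 2.10 Å long (0.21). The point at 49% of that stretch is not the path's end: its energy stands 73.2 kcal/mol above the minimum at the product end of the path. The step has a reaction energy of 0.4 kcal/mol in electronic energy between the minima at the two ends of the path at B3LYP-D3(BJ)/def2-SVP in the gas phase. B3LYP-D3(BJ)/def2-SVP puts this step's reaction energy too high: on the same geometries ωB97M-V/def2-TZVP gives -4.0 kcal/mol. In electronic energy the path therefore ends below its start, not above.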